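Student: How high is the barrier for closing `CC(/C=C/O)=C\N` to `CC1=CC(O)C1N`, and what does that number look like when another level of theory is applied?

Tutor: Begin with the bonds. In the labelled reaction `C[C:8](/[CH:4]=[CH:1]/O)=[CH:7]\N>>C[C:8]1=[CH:4][CH:1](O)[CH:7]1N` the two ends of the carbon chain are C1, which bears the hydroxyl group, and C7, which bears the amino group. They are joined in the product, so C1-C7 forms. Between these ends lie C4 and C8, the latter carrying the methyl group. C8-C7 drops to a single bond, C1-C4 drops to a single bond, and C8-C4 rises to a double bond. One new bond, then, and three bonds that change their order, with no bond broken outright. The product as drawn is a four-membered carbon ring with one double bond in it.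

At the saddle point the reacting atoms C1, C4, C8 and C7 form a ring of four atoms. That saddle point and the minima on both sides of it were optimised at a single level, and every further level is applied as a single point on those same structures. Before any energy, the convention: the level is B3LYP-D3(BJ)/def2-SVP in the gas phase and the energies are given in electronic energy, unless something else is named; a barrier is counted from the minimum at the reactant end of the path.

Now the open questions. How high is the climb from the open chain to the saddle point at the geometry's own level? What does each of the other levels give for the same climb? What share of it belongs to the dispersion term?

Taking the levels one after another, the barrier in electronic energy above the minimum at the reactant end of the path in the gas phase, always with the saddle point and the minima on both sides as optimised at B3LYP-D3(BJ)/def2-SVP, comes to 31.5 kcal/mol at B3LYP-D3(BJ)/def2-SVP, 31.8 kcal/mol at B3LYP/def2-SVP, 32.9 kcal/mol at M06-2X/def2-TZVP and 31.5 kcal/mol at ωB97M-V/def2-TZVP.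

The reaction energies deserve a paragraph to themselves. For the ring closure the geometry's own level yields a reaction energy in electronic energy between the minima at the two ends of the path at B3LYP-D3(BJ)/def2-SVP in the gas phase that comes to 14.1 kcal/mol. With the dispersion term left out there is a reaction energy in electronic energy between the minima at the two ends of the path at B3LYP/def2-SVP//B3LYP-D3(BJ)/def2-SVP in the gas phase that comes to 14.2 kcal/mol. The next level returns a reaction energy in electronic energy between the minima at the two ends of the path at M06-2X/def2-TZVP//B3LYP-D3(BJ)/def2-SVP in the gas phase that comes to 11.2 kcal/mol. The remaining one has a reaction energy in electronic energy between the minima at the two ends of the path at ωB97M-V/def2-TZVP//B3LYP-D3(BJ)/def2-SVP in the gas phase that comes to 9.0 kcal/mol.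

Then the shifts of the barrier against the geometry's own level, in the same order. As for dispersion, at B3LYP-D3(BJ)/def2-SVP, in electronic energy, the D3(BJ) dispersion term moves the barrier, counted from the minimum at the reactant end of the path, by 0.2 kcal/mol, which counts as about the same. For the next level, going from B3LYP-D3(BJ)/def2-SVP to M06-2X/def2-TZVP//B3LYP-D3(BJ)/def2-SVP, in electronic energy in the gas phase, raises the barrier, counted from the minimum at the reactant end of the path, by 1.3 kcal/mol. Finally, going from B3LYP-D3(BJ)/def2-SVP to ωB97M-V/def2-TZVP//B3LYP-D3(BJ)/def2-SVP, in electronic energy in the gas phase, moves the barrier, counted from the minimum at the reactant end of the path, by 0.0 kcal/mol, which counts as about the same.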